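Reading `CO[c:2]1[cH:6][cH:4]o[cH:3]1.C/[N:7]=[CH:8]/C1CC1>>CO[C:2]1=[CH:6][C@@H:4]2O[C@H:3]1[N:7](C)[C@@H:8]2C1CC1` from left to right, two bonds have to be made, C4-C8 and C3-N7, and no bond has to be broken outright. As drawn, from left to right, this step is a hetero-Diels-Alder reaction of a diene with a heterodienophile. In the five-membered ring, C3 and C4 are the two carbons bonded to the ring oxygen, and the methoxy group stands on C2. In the other molecule, N7 carries a methyl group, C8 carries a cyclopropyl group, and a double bond joins the two atoms. In the drawn product the ring oxygen bridges C3 and C4. C8-N7 drops to a single bond, C2-C3 drops to a single bond, C4-C6 drops to a single bond, and C6-C2 rises to a double bond.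

The saddle point and the minima on both sides were optimised at B3LYP-D3(BJ)/def2-SVP, and every other level named here is a single point on those geometries. The optimised saddle point is endo, and in it the reacting atoms form a ring of six atoms. Two questions are open. How high is the barrier for this step, and how far does that number differ from one level to the next on these structures?

Here the level is B3LYP-D3(BJ)/def2-SVP in the gas phase, energies are told in electronic energy and a barrier is measured from the separated molecules, save where something else is named. The calculation finds a barrier that comes to 28.6 kcal/mol above the separated molecules, in electronic energy at B3LYP-D3(BJ)/def2-SVP in the gas phase. The two sides of the step come out with a -2.9 kcal/mol reaction energy between the separate, relaxed molecules of the two sides, in electronic energy at B3LYP-D3(BJ)/def2-SVP in the gas phase.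

What does the barrier come to at B3LYP/6-31G(d), the level whose name also begins with B3LYP? On those geometries the calculation yields a barrier that comes to 37.5 kcal/mol above the separated molecules, in electronic energy at B3LYP/6-31G(d)//B3LYP-D3(BJ)/def2-SVP in the gas phase. Going from B3LYP-D3(BJ)/def2-SVP to B3LYP/6-31G(d)//B3LYP-D3(BJ)/def2-SVP, in electronic energy in the gas phase, raises the barrier, counted from the separated molecules, by 8.9 kcal/mol. Does the reaction energy keep its sign there? For the two sides, the computed value is a 5.5 kcal/mol reaction energy between the separate, relaxed molecules of the two sides, in electronic energy at B3LYP/6-31G(d)//B3LYP-D3(BJ)/def2-SVP in the gas phase.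

The next level carries the basis set of the geometry's own level. Here the calculation arrives at a barrier that comes to 24.9 kcal/mol above the separated molecules, in electronic energy at PBE0-D3(BJ)/def2-SVP//B3LYP-D3(BJ)/def2-SVP in the gas phase. Going from B3LYP-D3(BJ)/def2-SVP to PBE0-D3(BJ)/def2-SVP//B3LYP-D3(BJ)/def2-SVP, in electronic energy in the gas phase, lowers the barrier, counted from the separated molecules, by 3.7 kcal/mol. The two sides now stand at a -11.7 kcal/mol reaction energy between the separate, relaxed molecules of the two sides, in electronic energy at PBE0-D3(BJ)/def2-SVP//B3LYP-D3(BJ)/def2-SVP in the gas phase.

One level remains, and it differs from the geometry's own level in both name and basis set. On the same geometries, the result is a barrier that comes to 29.8 kcal/mol above the separated molecules, in electronic energy at M06-2X/6-311+G(d,p)//B3LYP-D3(BJ)/def2-SVP in the gas phase. For the two sides, the value is a -6.5 kcal/mol reaction energy between the separate, relaxed molecules of the two sides, in electronic energy at M06-2X/6-311+G(d,p)//B3LYP-D3(BJ)/def2-SVP in the gas phase. Going from B3LYP-D3(BJ)/def2-SVP to M06-2X/6-311+G(d,p)//B3LYP-D3(BJ)/def2-SVP, in electronic energy in the gas phase, raises the barrier, counted from the separated molecules, by 1.2 kcal/mol.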